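How does this open-chain ylide close to a ring, and how high is the climb on the way?

The bonds to make and break can be read from the step as drawn, `C[C:5](=[CH2:4])[CH-:3][N+:8](c1cccc(C#N)c1)=[CH2:1]>>C[C:5]1=[CH:3][N:8](c2cccc(C#N)c2)[CH2:1][CH2:4]1`. One new bond forms, C1-C4, and it joins two methylene ends. On the left, C1 is double-bonded to N8, which bears the formal plus charge, and C4 is double-bonded to C5. C3 bears the formal minus charge and is bonded to both N8 and C5. N8 also bears the benzene ring with its cyano group, and C5 bears a methyl group. Those two groups are drawn alike on both sides.

Now go over to the right side and do the bookkeeping. N8-C1 drops to a single bond, C5-C4 drops to a single bond, and C3-C5 rises to a double bond. The formal charges on N8 and C3 are gone. No pair of atoms comes apart in the drawing. The product holds a ring of five atoms, four carbons and one nitrogen.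

The step drawn here, read from left to right, is a 1,5-electrocyclisation of a C-vinyl azomethine ylide.

What stays open from the structures alone? How high is the climb, where on the path is its summit, and what is the reaction energy? Two conventions come in here. The level is B3LYP-D3(BJ)/def2-SVP in the gas phase and the energies are given in electronic energy, unless something else is named; a barrier is counted from the minimum at the reactant end of the path. By bond order is meant the Wiberg bond order in the IAO basis, by charge the IAO charge.

Let us take the open points one at a time. How high, then, is the barrier? The calculation gives a 7.7 kcal/mol barrier in electronic energy above the minimum at the reactant end of the path at B3LYP-D3(BJ)/def2-SVP in the gas phase. Beside that stands a 7.9 kcal/mol barrier in electronic energy above the minimum at the reactant end of the path at ωB97M-V/def2-TZVP//B3LYP-D3(BJ)/def2-SVP in the gas phase.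

Where on the path does the transition state lie? The transition state comes at 39% of the stretch of the path in which the bonds change. How far has the bond change come there? Judged by how far the bond change has come at the transition state, 30% (under 40% early, over 60% late), the transition state is early; the per cent of the stretch says where it lies on the way, which is another measure. Along the path the bonds change in one stage.

Now look at C1-C4, the new bond, and follow it along the path. At 50% of the stretch of the path in which the bonds change the electronic energy at B3LYP-D3(BJ)/def2-SVP in the gas phase is 6.5 kcal/mol above the minimum at the reactant end of the path, with C1-C4 at 2.39 Å (bond order 0.54). Where does C1-C4 reach half of its change? C1-C4 reaches half of its change at 53% of the stretch of the path in which the bonds change.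

Look once more at the distance between C1 and C4. At 100% of the stretch of the path in which the bonds change the electronic energy at B3LYP-D3(BJ)/def2-SVP in the gas phase is 31.2 kcal/mol below the minimum at the reactant end of the path, with C1-C4 at 1.72 Å (bond order 0.96). At 100% of that stretch the path is not yet at its end: the energy there lies 16.7 kcal/mol above the minimum at the product end of the path. The step as a whole comes out with a -47.9 kcal/mol reaction energy in electronic energy between the minima at the two ends of the path at B3LYP-D3(BJ)/def2-SVP in the gas phase.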